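Notes on one swap at the ylide carbon. As drawn, the hydrogen member is `C[N+:4](=[CH2:1])[CH2-:5].c1cncc([C:7]#[CH:6])c1>>C[N:4]1[CH2:1][CH:6]=[C:7](c2cccnc2)[CH2:5]1`. There C1 carries two hydrogens, C5 is a methylene end and N4 bears a methyl group. On the alkyne, C6 is the terminal carbon and C7 holds the pyridyl ring. The acetyl member starts from `[CH2-:5]/[N+:4](C)=[CH:1]/[C:9](C)=O`: one hydrogen on C1 is replaced by an acetyl group, and the alkyne `[CH:6]#[C:7]c1cccnc1` stays the same. Two bonds form, C1-C6 and C5-C7, so a ring of five atoms closes through N4, C1, C6, C7 and C5. The new group therefore sits right on an atom that gains a bond.

The forecaster reasoned that the acetyl group would stabilise the negative charge of the dipole by conjugation and make the ylide less nucleophilic at C1. The forecaster reasoned that the ylide should act as the donor toward the alkyne and that taming it should raise the barrier. The forecaster argued that the carbonyl would have to twist as C1 pyramidalises. The forecaster argued that a stabilised reactant should add to the barrier since energies count from the separated molecules. The forecaster expected the hydrogen member to have the lower barrier and gave a size for the gap.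

Energies are given in electronic energy at ωB97M-V/def2-TZVP//B3LYP-D3(BJ)/def2-SVP in the gas phase and a barrier is counted from the separated molecules, unless something else is named. On the order of the two members, the blind forecast that the hydrogen member would have the lower barrier holds: the barrier in electronic energy above the separated molecules at ωB97M-V/def2-TZVP//B3LYP-D3(BJ)/def2-SVP in the gas phase for the hydrogen member, -1.1 kcal/mol, is lower than that for the acetyl member, 4.6 kcal/mol. The blind forecast of 4.0 kcal/mol for the gap by which the hydrogen member would lie below the other, both barriers taken in electronic energy above the separated molecules at ωB97M-V/def2-TZVP//B3LYP-D3(BJ)/def2-SVP in the gas phase, came out 1.7 kcal/mol too small, which counts as a hit. Going from hydrogen to acetyl on C1, the barrier in electronic energy above the separated molecules at ωB97M-V/def2-TZVP//B3LYP-D3(BJ)/def2-SVP in the gas phase of the acetyl member lies 5.7 kcal/mol above that of the hydrogen member.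

Now the saddle points. The reacting atoms of the hydrogen member form a ring of five atoms there, and the acetyl member's transition state is s-cis at its carbonyl group. By bond order is meant the Wiberg bond order in the IAO basis, by charge the IAO charge, at B3LYP-D3(BJ)/def2-SVP. The transition state is early in both members.

Start with the bond at the changed carbon: C1-C6 at the transition state of the acetyl member, 2.31 Å, is shorter than that bond at the transition state of the hydrogen member, 2.47 Å. Then, at the methylene end, C5-C7 at the transition state of the acetyl member, 2.40 Å, is shorter than that bond at the transition state of the hydrogen member, 2.67 Å. Within the hydrogen member, C5-C7 at the transition state of the hydrogen member, 2.67 Å, is longer than C1-C6, 2.47 Å. Within the acetyl member, C1-C6 at the transition state of the acetyl member, 2.31 Å, is shorter than C5-C7, 2.40 Å.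

Next, the ylide carbons. The charge on C1 at the transition state of the acetyl member, -0.17 e, is more positive than that at the transition state of the hydrogen member, -0.31 e, and the charge on C5 at the transition state of the acetyl member, -0.20 e, is more positive than that at the transition state of the hydrogen member, -0.30 e. On the alkyne carbons, the two members are about the same in the charge on C6 and the charge on C7, all at the transition state.

Where the step ends, the reaction energy in electronic energy between the separate, relaxed molecules of the two sides at ωB97M-V/def2-TZVP//B3LYP-D3(BJ)/def2-SVP in the gas phase for the hydrogen member, -87.7 kcal/mol, is lower than that for the acetyl member, -75.6 kcal/mol. One check on the two barriers: the barrier in electronic energy above the separated molecules at B3LYP-D3(BJ)/def2-SVP in the gas phase for the acetyl member, 1.6 kcal/mol, is higher than that for the hydrogen member, -4.6 kcal/mol.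

Does the C5-C7 distance at the transition state go along with the barrier here?

In this pair the lower barrier in electronic energy above the separated molecules at ωB97M-V/def2-TZVP//B3LYP-D3(BJ)/def2-SVP in the gas phase goes with the longer C5-C7 distance at the transition state.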